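Look first at what sits on the reacting atoms: `CC(=O)/[CH:5]=[N+:9](/C)[O-:6].COC(=O)OC[C:4]#[CH:3]>>COC(=O)OC[C:4]1=[CH:3][C@@H:5](C(C)=O)[N:9](C)[O:6]1`. C5 carries an acetyl group and a hydrogen. N9 carries a methyl group and the formal positive charge, and O6 carries the formal negative charge. On the other partner, C3 carries a hydrogen, and C4 carries the methylene group that leads to the methyl carbonate. As drawn, from left to right, this step is a 1,3-dipolar cycloaddition of a nitrone to an alkyne. C5-C3 forms and O6-C4 forms, C5-N9 drops to a single bond, C3-C4 drops to a double bond, and the product has a five-membered ring.

What could one foresee from this alone? The forecaster reasoned that the acetyl group would leave the nitrone poorer in electrons. It expected that to help the meeting with a plain alkyne. It thought the carbonate would give little activation from one carbon away. It reasoned that the s-trans arrangement would avoid repulsion between the carbonyl oxygen and O6. The forecaster reasoned that the reaction energy should be negative, with new sigma bonds replacing pi bonds and the formal charges vanishing. It argued that the alkyne would give up a high-energy pi bond.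

How high is the climb, then? Any height needs a convention, and here unless something else is named, an energy here is an electronic energy at ωB97M-V/def2-TZVP on geometries from B3LYP-D3(BJ)/def2-SVP in the gas phase and a barrier is counted from the separated molecules. The saddle point has a barrier of 8.1 kcal/mol in electronic energy above the separated molecules at ωB97M-V/def2-TZVP//B3LYP-D3(BJ)/def2-SVP in the gas phase. On that height: the blind forecast of 17.5 kcal/mol for the barrier in electronic energy above the separated molecules at ωB97M-V/def2-TZVP//B3LYP-D3(BJ)/def2-SVP in the gas phase came out 9.4 kcal/mol too high.

But which energy does a chemist mean by a barrier? Zero-point energy comes in first and gives a barrier of 9.1 kcal/mol in electronic energy with zero-point energy above the separated molecules at ωB97M-V/def2-TZVP//B3LYP-D3(BJ)/def2-SVP in the gas phase. Enthalpy gives a barrier of 8.5 kcal/mol in enthalpy above the separated molecules at ωB97M-V/def2-TZVP//B3LYP-D3(BJ)/def2-SVP in the gas phase. The free energy of activation is the free-energy difference between the saddle point and the separated molecules, at a stated temperature and standard state. Taken harmonically, the same saddle point carries a barrier of 22.5 kcal/mol in free energy (harmonic, 1 atm) above the separated molecules at ωB97M-V/def2-TZVP//B3LYP-D3(BJ)/def2-SVP in the gas phase. A change of standard state gives a barrier of 20.6 kcal/mol in free energy (harmonic, 1 M) above the separated molecules at ωB97M-V/def2-TZVP//B3LYP-D3(BJ)/def2-SVP in the gas phase. The treatment of low modes gives a barrier of 23.2 kcal/mol in free energy (low modes after Grimme, 1 atm) above the separated molecules at ωB97M-V/def2-TZVP//B3LYP-D3(BJ)/def2-SVP in the gas phase, and the standard state once again gives a barrier of 21.3 kcal/mol in free energy (low modes after Grimme, 1 M) above the separated molecules at ωB97M-V/def2-TZVP//B3LYP-D3(BJ)/def2-SVP in the gas phase.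

How far does the figure depend on the method? Level after level on the same structures (the saddle point and the minima on both sides, from B3LYP-D3(BJ)/def2-SVP), the barrier in electronic energy above the separated molecules in the gas phase reads 4.0 kcal/mol at B3LYP-D3(BJ)/def2-SVP, 9.1 kcal/mol at B3LYP-D3(BJ)/def2-TZVP, 7.6 kcal/mol at M06-2X/6-311+G(d,p), 2.5 kcal/mol at PBE0-D3(BJ)/def2-SVP and 8.1 kcal/mol at ωB97M-V/def2-TZVP. With the same functional and a new basis set, set against B3LYP-D3(BJ)/def2-SVP, B3LYP-D3(BJ)/def2-TZVP//B3LYP-D3(BJ)/def2-SVP raises the barrier, counted from the separated molecules, by 5.1 kcal/mol; both barriers are in electronic energy in the gas phase. Two other methods come next: set against B3LYP-D3(BJ)/def2-SVP, M06-2X/6-311+G(d,p)//B3LYP-D3(BJ)/def2-SVP raises the barrier, counted from the separated molecules, by 3.6 kcal/mol; both barriers are in electronic energy in the gas phase; set against B3LYP-D3(BJ)/def2-SVP, PBE0-D3(BJ)/def2-SVP//B3LYP-D3(BJ)/def2-SVP lowers the barrier, counted from the separated molecules, by 1.5 kcal/mol; both barriers are in electronic energy in the gas phase.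

What of a continuum around the molecules? One solvent answers first: the barrier, counted from the separated molecules, rises by 2.5 kcal/mol on the way from the gas phase into a conductor-like polarizable continuum model of toluene, at B3LYP-D3(BJ)/def2-SVP, in electronic energy, and the barrier, counted from the separated molecules, rises by 2.7 kcal/mol on the way from the gas phase into the SMD (solvation model based on density) continuum model of toluene, at B3LYP-D3(BJ)/def2-SVP, in electronic energy. The other answers in turn: the barrier, counted from the separated molecules, rises by 4.4 kcal/mol on the way from the gas phase into a conductor-like polarizable continuum model of acetonitrile, at B3LYP-D3(BJ)/def2-SVP, in electronic energy, and the barrier, counted from the separated molecules, rises by 4.2 kcal/mol on the way from the gas phase into the SMD (solvation model based on density) continuum model of acetonitrile, at B3LYP-D3(BJ)/def2-SVP, in electronic energy.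

Where does the step lead? The path has a reaction energy that comes to -46.3 kcal/mol in electronic energy between the minima at the two ends of the path at ωB97M-V/def2-TZVP//B3LYP-D3(BJ)/def2-SVP in the gas phase. The same path has a reaction energy that comes to -41.7 kcal/mol in electronic energy between the minima at the two ends of the path at B3LYP-D3(BJ)/def2-SVP in the gas phase. The separated molecules have a reaction energy that comes to -53.5 kcal/mol in electronic energy between the separate, relaxed molecules of the two sides at ωB97M-V/def2-TZVP//B3LYP-D3(BJ)/def2-SVP in the gas phase. The blind forecast of -40.0 kcal/mol for the reaction energy in electronic energy between the separate, relaxed molecules of the two sides at ωB97M-V/def2-TZVP//B3LYP-D3(BJ)/def2-SVP in the gas phase came out 13.5 kcal/mol too high.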